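`CCC(=O)C[C@@:7]1([O:8]C)[N:3]=[N:1]1`

In the three-membered ring of the reactant, C7 is bonded to N3 and N1, and these two nitrogen atoms are joined to each other by a double bond. Outside the ring, C7 carries a methoxy group through O8 and a methylene group. That methylene group leads on to a ketone, whose other side bears an ethyl group. The step is drawn as `CCC(=O)C[C@@:7]1([O:8]C)[N:3]=[N:1]1>>CCC(=O)C[C:7][O:8]C.[N:3]#[N:1]`. Two bonds break, C7-N3 and C7-N1, and N3 and N1 leave as dinitrogen, while C7 keeps its bonds to O8 and the methylene carbon. The step drawn here, read from left to right, is a loss of dinitrogen from a diazirine to a carbene. How high is the saddle point of this step, and how far does that height depend on the kind of energy and on the level of theory?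

Unless something else is named, an energy here is an electronic energy at ωB97M-V/def2-TZVP on geometries from B3LYP-D3(BJ)/def2-SVP in the gas phase, and a barrier is counted from the reactant at its lowest located minimum. On this footing the step has a barrier of 29.2 kcal/mol in electronic energy above the reactant at its lowest located minimum at ωB97M-V/def2-TZVP//B3LYP-D3(BJ)/def2-SVP in the gas phase. With zero-point energy included, the calculation arrives at a barrier of 27.4 kcal/mol in electronic energy with zero-point energy above the reactant at its lowest located minimum at ωB97M-V/def2-TZVP//B3LYP-D3(BJ)/def2-SVP in the gas phase. Enthalpy comes next, with a barrier of 27.5 kcal/mol in enthalpy above the reactant at its lowest located minimum at ωB97M-V/def2-TZVP//B3LYP-D3(BJ)/def2-SVP in the gas phase. The harmonic treatment of free energy then yields a barrier of 27.8 kcal/mol in free energy (harmonic, 1 atm) above the reactant at its lowest located minimum at ωB97M-V/def2-TZVP//B3LYP-D3(BJ)/def2-SVP in the gas phase. The treatment of low modes after Grimme places the entropy of each vibration between that of a harmonic oscillator and that of a free rotor, nearer the rotor the softer the vibration, and keeps zero-point energy and enthalpy harmonic. This treatment yields a barrier of 27.4 kcal/mol in free energy (low modes after Grimme, 1 atm) above the reactant at its lowest located minimum at ωB97M-V/def2-TZVP//B3LYP-D3(BJ)/def2-SVP in the gas phase. For the other standard state, the harmonic treatment stands at a barrier of 27.8 kcal/mol in free energy (harmonic, 1 M) above the reactant at its lowest located minimum at ωB97M-V/def2-TZVP//B3LYP-D3(BJ)/def2-SVP in the gas phase. The same standard state with low modes after Grimme gives a barrier of 27.4 kcal/mol in free energy (low modes after Grimme, 1 M) above the reactant at its lowest located minimum at ωB97M-V/def2-TZVP//B3LYP-D3(BJ)/def2-SVP in the gas phase.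

The next question concerns the level of theory, with the geometries held fixed. The barrier in electronic energy above the reactant at its lowest located minimum in the gas phase, always with the saddle point and the minima on both sides as optimised at B3LYP-D3(BJ)/def2-SVP, comes to 27.1 kcal/mol at B3LYP-D3(BJ)/def2-SVP, 23.3 kcal/mol at B3LYP-D3(BJ)/def2-TZVP, 33.0 kcal/mol at PBE0-D3(BJ)/def2-SVP, 29.9 kcal/mol at ωB97X-D/def2-TZVP and 29.2 kcal/mol at ωB97M-V/def2-TZVP. Taken against the geometry's own level, going from B3LYP-D3(BJ)/def2-SVP to B3LYP-D3(BJ)/def2-TZVP//B3LYP-D3(BJ)/def2-SVP, in electronic energy in the gas phase, lowers the barrier, counted from the reactant at its lowest located minimum, by 3.8 kcal/mol. In the same comparison, going from B3LYP-D3(BJ)/def2-SVP to PBE0-D3(BJ)/def2-SVP//B3LYP-D3(BJ)/def2-SVP, in electronic energy in the gas phase, raises the barrier, counted from the reactant at its lowest located minimum, by 5.9 kcal/mol. The third comparison is this one: going from B3LYP-D3(BJ)/def2-SVP to ωB97X-D/def2-TZVP//B3LYP-D3(BJ)/def2-SVP, in electronic energy in the gas phase, raises the barrier, counted from the reactant at its lowest located minimum, by 2.8 kcal/mol.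

Where does the step end, relative to the diazirine? The path shows a reaction energy in electronic energy between the minima at the two ends of the path at B3LYP-D3(BJ)/def2-SVP in the gas phase that comes to 0.6 kcal/mol. The path also shows a reaction energy in electronic energy between the minima at the two ends of the path at ωB97M-V/def2-TZVP//B3LYP-D3(BJ)/def2-SVP in the gas phase that comes to -4.1 kcal/mol.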